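`O=[C:2]=[CH:3]Br.COC(OC)[CH:6]=[O:9]>>COC(OC)[C@H:6]1[C@H:3](Br)[C:2](=O)[O:9]1`

`O=[C:2]=[CH:3]Br.CCC[CH:6]=[O:9]>>CCC[C@@H:6]1[C@@H:3](Br)[C:2](=O)[O:9]1`

The pair shown is made of two reactions of a single class: from left to right as drawn, a [2+2] cycloaddition of a ketene with a carbonyl compound to a beta-lactone each time.

The single change between the two reactions is the group on C6: the dimethoxymethyl member carries a carbon with one hydrogen and two methoxy groups there, the propyl member an unbranched chain of three carbons. The left-hand side of each reaction holds two separate molecules. One is the same bromine-bearing ketene in both members, with the bromine and a hydrogen on C3 and a terminal oxygen on C2. The other is an aldehyde, whose carbonyl group consists of C6 and O9. The right-hand side of each reaction is one molecule with a four-membered ring. Its ring atoms are C2, C3, C6 and O9. This ring contains two bonds absent from the left-hand side, C3-C6 and C2-O9. The double bonds C3-C2 and C6-O9 are gone: each drops to a single bond. On the left-hand side the changed group sits on the carbonyl carbon C6; on the right-hand side it sits on the same atom, now a ring carbon bonded to C3 and O9. In both places it stands directly on an atom whose bonds change, and the remainder of the group lies further off.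

A difference of 1.0 kcal/mol or less is too close to call; above that, the lower reaction energy is the more negative or less positive one; the reaction energies compared are electronic ones, for the gas phase; a reaction energy is, for both members, the difference between the separate, relaxed molecules of the two sides, left-hand side subtracted from right-hand side; at neither level is a structure relaxed again: reactants and products stand as optimised at B3LYP-D3(BJ)/def2-SVP.

The dimethoxymethyl member has a reaction energy of -41.2 kcal/mol at B3LYP-D3(BJ)/def2-SVP, the propyl member one of -35.8 kcal/mol: the dimethoxymethyl member is lower in reaction energy by 5.4 kcal/mol.

For the reaction energy at ωB97M-V/def2-TZVP the calculation returns -41.3 kcal/mol for the dimethoxymethyl member and -36.8 kcal/mol for the propyl member, so that the dimethoxymethyl member lies 4.5 kcal/mol lower.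

Subtracting the dimethoxymethyl member's reaction energy from the propyl member's gives the energy of a formal exchange: the propyl member's reaction forwards, the dimethoxymethyl member's backwards.

On going from B3LYP-D3(BJ)/def2-SVP to ωB97M-V/def2-TZVP the reaction energy of the dimethoxymethyl member shifts by -0.1 kcal/mol, the one of the propyl member by -1.0 kcal/mol; that takes the difference from +5.4 kcal/mol to +4.5 kcal/mol: a change of 0.9 kcal/mol.

In this class, where 461 pairs of 357 reactions are counted, 0.4 kcal/mol is the median size of a difference's change, 0.8 kcal/mol that of a reaction energy's shift; in eight pairs out of ten the change is 0.9 kcal/mol or less; ranking is possible at B3LYP-D3(BJ)/def2-SVP for 393 pairs: at ωB97M-V/def2-TZVP the ranking comes out the same in 382, opposite in none, too close to call in 11; that count includes this pair.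

Looking ahead to the next pair of this class, the difference at B3LYP-D3(BJ)/def2-SVP serves as the estimate at ωB97M-V/def2-TZVP, to within 0.9 kcal/mol eight times out of ten; in 382 of the 393 ranked pairs the lower member stays the same; single reaction energies are shifted at least twice as much, 0.8 kcal/mol against 0.4 kcal/mol in the median; the 0.9 kcal/mol reflects how the differences scatter, not how accurate either level is.

This pair's own difference changes by 0.9 kcal/mol between the two settings, within the rule's 0.9 kcal/mol; the dimethoxymethyl member stays the lower member, at B3LYP-D3(BJ)/def2-SVP and at ωB97M-V/def2-TZVP.

How often such an estimate holds was counted on some computed cases of the class; for further cases it may hold less often.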